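Student: How do I read this step, `C=[CH:8]O[C:3](C)=[C:2](N)[NH2:7]>>[H]/[N:7]=[C:2](\N)[C:3]1(C)O[C:8]1=C.[H][H]`, off the drawing, and what does the saddle point look like?

Tutor: Look at what sits on the reacting atoms. In the reactant `C=[CH:8]O[C:3](C)=[C:2](N)[NH2:7]`, C8 is a vinyl carbon. It carries H8, a double bond to a terminal methylene group, and the ether oxygen. That same oxygen is bonded to C3, which also holds a methyl group and is drawn with a double bond to C2. C2 bears two amino groups. One of them is a spectator, and the other is N7, which carries H7.

Now set the products beside it: `[H]/[N:7]=[C:2](\N)[C:3]1(C)O[C:8]1=C` and `[H][H]`. C8-H8 breaks and N7-H7 breaks. H7-H8 forms, and that is the dihydrogen. C3-C8 forms, and with the oxygen that both carbons already share, a three-membered ring closes. C3-C2 drops to a single bond, and C2-N7 rises to a double bond. The six reacting atoms, H7, H8, C8, C3, C2 and N7, make up a ring at the transition state.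

What would one guess from the structures alone? A forecaster who saw only the drawings expected a very high barrier. It reasoned that the small oxygen ring with its exocyclic double bond would be costly to build. It thought that breaking a vinylic bond to hydrogen would be expensive, and that the two hydrogens would have to be brought close from atoms that are not neighbours. The forecaster judged that the amino and methyl groups would give no real help. It thought the shift toward the imine would ease the loosening of the bond from nitrogen to hydrogen only slightly. For the geometry, the forecaster argued that N7-H7 should be the weaker and more polar of the two breaking bonds, so it expected this bond to be further along than H7-H8. It pictured N7-H7 as clearly stretched, and it pictured H7-H8 as still longer than in dihydrogen itself.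

Now the saddle point. The calculation gives 0.98 Å for H7-H8 and 1.55 Å for C3-C8 and 1.49 Å for C8-H8 and 1.34 Å for N7-H7 at the transition state. On the hydrogen pair, the forecast of 1.02 Å for H7-H8 came out 0.04 Å too long, which counts as a hit. On the bond to nitrogen, the forecast of 1.42 Å for N7-H7 came out 0.08 Å too long, which counts as a hit.

How far has each bond come? A word on the measures is needed here: charges are IAO charges and bond orders are Wiberg bond orders in the IAO basis, at B3LYP-D3(BJ)/def2-SVP on the data set's geometries. For the new ring bond the calculation gives a bond order of 0.81 for C3-C8 at the transition state, and C3-C8 has made 85% of its change in bond order. Among the bonds to hydrogen, C8-H8 has made 58% of its change in bond order, and N7-H7 has made 54% of its change in bond order. For the dihydrogen bond, H7-H8 has made 42% of its change in bond order. Set against the two breaking bonds, at the transition state, C3-C8 is further along than C8-H8, and at the transition state, N7-H7 is less advanced than C3-C8. Between those two, C8-H8 and N7-H7 are about equally far along at the transition state. On the forecaster's own pairing, the blind forecast that N7-H7 would be further along than H7-H8 at the transition state has the numbers leaning its way: they put N7-H7 ahead, though not by enough on every measure for a firm call. Over all four, the four forming and breaking bonds have made 60% of their change in bond order on average at the transition state, and the transition state is central.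

Where does the charge sit on the two hydrogens? The calculation gives H8 with a charge of -0.07 e at the transition state and H7 with a charge of 0.14 e.

Only now the energies, with their convention: what follows is electronic energy at B3LYP-D3/TZVP in the gas phase wherever nothing else is named, with each barrier counted from the reactant as the data set optimised it on its own. The energies are the RGD1 data set's own, at B3LYP-D3/TZVP; the set assigned the saddle point to this reaction with a trained classifier and reports no path followed from it at a DFT level; bond orders and charges are ours, at B3LYP-D3(BJ)/def2-SVP on the data set's geometries. The calculation gives a barrier of 85.3 kcal/mol in electronic energy at B3LYP-D3/TZVP in the gas phase (above the reactant as the data set optimised it on its own). On that number, the blind forecast of 82.0 kcal/mol for the barrier in electronic energy at B3LYP-D3/TZVP in the gas phase (above the reactant as the data set optimised it on its own) came out 3.3 kcal/mol too low. For the two sides compared, the calculation gives a reaction energy of 33.8 kcal/mol in electronic energy at B3LYP-D3/TZVP in the gas phase (between the molecules of the two sides, each as the data set optimised it on its own). For the way back, from the ring compound and dihydrogen, it gives a reverse barrier of 51.5 kcal/mol in electronic energy at B3LYP-D3/TZVP in the gas phase (above the separate products, each as the data set optimised it on its own).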